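`O=[c:8]1[o:9][c:4](-c2ccc(-c3ccccn3)cc2)[n:2][s:1]1`

C4-O9 and S1-C8 are the two bonds that break in the reaction as drawn, `O=[c:8]1[o:9][c:4](-c2ccc(-c3ccccn3)cc2)[n:2][s:1]1>>O=[C:8]=[O:9].c1ccc(-c2ccc([C:4]#[N+:2][S-:1])cc2)nc1`. The step drawn here, read from left to right, is a loss of carbon dioxide from a 1,3,4-oxathiazol-2-one to a nitrile sulfide.

What is the reactant? It is a five-membered ring of S1, N2, C4, O9 and C8, read round in that order. Sulfur and nitrogen are bonded to each other in the ring. C8 stands between S1 and O9 and carries an oxygen outside the ring as a carbonyl group.

What sits at C4? C4 stands between N2 and O9 and carries the one substituent of the ring, a benzene ring. At the opposite position of that benzene ring hangs a pyridine ring, joined through the carbon next to its nitrogen. Neither of these two rings holds a labelled atom, and neither of their links appears among the bonds that change.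

Which bonds change, beyond the two that break? No new bond forms between atoms that were apart: every change lies among neighbours in the ring. C4-N2 and C8-O9 are the two bonds that gain in order.

What stands on the right? Two molecules, and the five-membered ring is gone. C8-O9 rises to a double bond, and C8 with its two oxygens makes up carbon dioxide. C4-N2 is drawn as a triple bond in the other product, where C4 keeps its benzene ring, N2 bears a formal positive charge, and S1, now bound to nitrogen alone, bears a formal negative charge.

Geometries from B3LYP-D3(BJ)/def2-SVP; on them electronic energies in the gas phase, barriers from the reactant at its lowest located minimum. Between B3LYP/def2-SVP and B3LYP-D3(BJ)/def2-SVP this step's barrier moves by -0.1 kcal/mol: from 33.5 kcal/mol to 33.4 kcal/mol. Among the 170 steps of its class computed alike the median move is -0.2 kcal/mol; between -0.4 kcal/mol and -0.1 kcal/mol lie eight of ten: this step lies at the upper edge of that span. The class's median move, -0.2 kcal/mol, is small: what counts on a next step of this class computed alike is the allowance: the barrier at B3LYP/def2-SVP with the median added came within 0.2 kcal/mol of the barrier at B3LYP-D3(BJ)/def2-SVP in eight of ten or more of these steps. This step's own sum, 33.3 kcal/mol, misses its barrier at B3LYP-D3(BJ)/def2-SVP by 0.1 kcal/mol: within the allowance; without the median added the miss is 0.1 kcal/mol; this step is itself among the 170 steps counted. B3LYP-D3(BJ)/def2-SVP puts this step's barrier too low: on the same geometries ωB97M-V/def2-TZVP gives 41.0 kcal/mol.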